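Let us read the board slowly and take the drawing as it stands: `O=[N+]([O-])c1ccc([N:9]=[N+:5]=[N-:1])cc1.O=C1OC[CH:3]=[CH:8]1>>O=C1OC[C@H:3]2[N:9](c3ccc([N+](=O)[O-])cc3)[N:5]=[N:1][C@@H:8]12`. Partner A is `[N-:1]=[N+:5]=[N:9]c1ccc([N+](=O)[O-])cc1`, which bears N1, N5 and N9, and partner B is `O=C1[CH:8]=[CH:3]CO1`, which bears C3 and C8. On partner A, N9 carries the para-nitrophenyl ring, with the nitro group opposite it on that ring. N5 sits in the middle of the chain, and N1 is the terminal nitrogen with no substituent. On partner B, C8 is bonded to the lactone carbonyl carbon, while C3 is bonded to the ring methylene that leads on to the ring oxygen. Each of the two alkene carbons carries one hydrogen.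

As drawn, from left to right, this step is a 1,3-dipolar cycloaddition of an azide to an alkene.

We need two new bonds, N9-C3 and N1-C8. In the drawing, C3-C8 drops to a single bond, and N9-N5 drops to a single bond as well.

What might we guess from the structures alone? The forecaster reasoned that the aryl group would pull electron density out of the azide through N9. It reasoned that conjugation with the carbonyl would make C3 the electrophilic site of an electron-poor alkene. The forecaster judged that the frontier orbital match of two such partners would be mediocre and that the pairing as drawn would add to the barrier. The forecaster expected N1 to lead as the more reactive terminus, with no substituent. N1-C8 should then be the shorter of the two forming bonds.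

Now we go to the transition state, where the reacting atoms form a ring of five atoms. The optimised structure has N9-C3 at 2.09 Å and N1-C8 at 2.12 Å at the transition state. At the aryl-bearing nitrogen, the forecast of 2.26 Å for N9-C3 turned out 0.17 Å too long. The forecast of 2.15 Å for N1-C8 turned out 0.03 Å too long, which counts as a hit.

Distances alone leave our next question open, so we need a common scale. Charges are IAO charges and bond orders are Wiberg bond orders in the IAO basis, at B3LYP-D3(BJ)/def2-SVP. How far has each new bond come? N9-C3 stands at 38% of its change in bond order at the transition state, and N1-C8 stands at 37% of its change in bond order. The bond order of N9-C3 at the transition state, 0.36, and that of N1-C8, 0.37, are about the same. The blind forecast that N1-C8 would be further along than N9-C3 at the transition state does not hold: at the transition state, N9-C3 and N1-C8 are about equally far along. Inside the partners, the saddle point shows N9-N5 with a bond order of 1.35 at the transition state, C3-C8 with a bond order of 1.45 and N1-N5 with a bond order of 2.12. The saddle point is early, and along the path N1-C8 and N9-C3 change together. Along the path the bonds change in one stage.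

Which way does charge go on the way there? Partner B has given up 0.04 e of charge at the transition state, and partner A has taken up 0.04 e of charge at the transition state.

We can turn to energies now. The setting, unless another is named: free energy (harmonic, 1 atm), ωB97M-V/def2-TZVP//B3LYP-D3(BJ)/def2-SVP, the gas phase, with a barrier measured from the complex of the two partners. What does it cost to bend each partner into shape? The electronic distortion energy of partner B at B3LYP-D3(BJ)/def2-SVP in the gas phase, 8.5 kcal/mol, is smaller than that of partner A, 22.2 kcal/mol. Set against these costs comes an electronic interaction energy of -16.5 kcal/mol between the two distorted partners at the transition state at B3LYP-D3(BJ)/def2-SVP in the gas phase.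

How high is the climb, then? The calculation gives a 29.5 kcal/mol barrier at ωB97M-V/def2-TZVP//B3LYP-D3(BJ)/def2-SVP in the gas phase, in free energy (harmonic, 1 atm), above the complex of the two partners. The blind forecast of 26.0 kcal/mol for the barrier in free energy (harmonic, 1 atm) above the complex of the two partners at ωB97M-V/def2-TZVP//B3LYP-D3(BJ)/def2-SVP in the gas phase turned out 3.5 kcal/mol too low.

Where does the step end? It closes with a -11.7 kcal/mol reaction energy at ωB97M-V/def2-TZVP//B3LYP-D3(BJ)/def2-SVP in the gas phase, in free energy (harmonic, 1 atm), between the minima at the two ends of the path.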